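The ring of atoms in which the bonds change is read from the reaction as drawn: `O=C[C:2]([CH:4]=[CH2:3])=[CH2:6].C[C:8](c1ccco1)=[S:7]>>C[C@@:8]1(c2ccco2)[CH2:3][CH:4]=[C:2](C=O)[CH2:6][S:7]1`. As drawn, from left to right, this step is a hetero-Diels-Alder reaction of a diene with a thiocarbonyl compound. The diene `[CH2:3]=[CH:4][C:2](=[CH2:6])C=O` ends in two methylene carbons, C3 and C6; C4 joins C3 to C2, and C2 carries the aldehyde group and C6. In the thiocarbonyl compound `C[C:8](=[S:7])c1ccco1`, C8 carries a methyl group, a furan ring and S7. Two bonds form: C3-C8 and C6-S7. C4-C2 rises to a double bond, C3-C4 drops to a single bond, C2-C6 drops to a single bond and C8-S7 drops to a single bond. The product `C[C@@:8]1(c2ccco2)[CH2:3][CH:4]=[C:2](C=O)[CH2:6][S:7]1` holds C8 and S7 in a six-membered ring, with the aldehyde group on C2 and the methyl group and furan ring on C8. At the saddle point the reacting atoms C3, C4, C2, C6, S7 and C8 form a ring of six, and the transition state is exo.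

The saddle point and the minima on both sides were optimised at B3LYP-D3(BJ)/def2-SVP in the gas phase, and every other level discussed here is a single point on those geometries. How high is the barrier at each level? And how far does each number stand from that of the optimisation level? Here the level is B3LYP-D3(BJ)/def2-SVP in the gas phase, energies are told in electronic energy and a barrier is measured from the separated molecules, save where something else is named. Optimisation leaves the step with a 3.0 kcal/mol barrier at B3LYP-D3(BJ)/def2-SVP in the gas phase, in electronic energy, above the separated molecules.

Three single points come next. The first returns a 13.3 kcal/mol barrier at B3LYP/def2-SVP//B3LYP-D3(BJ)/def2-SVP in the gas phase, in electronic energy, above the separated molecules. The second, with another functional and another basis set, comes to an 8.3 kcal/mol barrier at M06-2X/6-311+G(d,p)//B3LYP-D3(BJ)/def2-SVP in the gas phase, in electronic energy, above the separated molecules. The third gives a 1.4 kcal/mol barrier at PBE0-D3(BJ)/def2-TZVP//B3LYP-D3(BJ)/def2-SVP in the gas phase, in electronic energy, above the separated molecules. A second starting point is available for that level, and from it the calculation arrives at a 6.9 kcal/mol barrier at PBE0-D3(BJ)/def2-TZVP//B3LYP-D3(BJ)/def2-SVP in the gas phase, in electronic energy, above the complex of the two partners.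

What separates the two ends of the step at each level? The optimised minima carry a -36.6 kcal/mol reaction energy at B3LYP-D3(BJ)/def2-SVP in the gas phase, in electronic energy, between the separate, relaxed molecules of the two sides. The first single point returns a -25.9 kcal/mol reaction energy at B3LYP/def2-SVP//B3LYP-D3(BJ)/def2-SVP in the gas phase, in electronic energy, between the separate, relaxed molecules of the two sides. The second comes to a -40.5 kcal/mol reaction energy at M06-2X/6-311+G(d,p)//B3LYP-D3(BJ)/def2-SVP in the gas phase, in electronic energy, between the separate, relaxed molecules of the two sides. The third gives a -42.8 kcal/mol reaction energy at PBE0-D3(BJ)/def2-TZVP//B3LYP-D3(BJ)/def2-SVP in the gas phase, in electronic energy, between the separate, relaxed molecules of the two sides.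

There remain the shifts in the barrier, taken in the same order. The first single point leaves out the dispersion term. At B3LYP-D3(BJ)/def2-SVP, in electronic energy, the D3(BJ) dispersion term lowers the barrier, counted from the separated molecules, by 10.3 kcal/mol. For the second single point, set against B3LYP-D3(BJ)/def2-SVP, M06-2X/6-311+G(d,p)//B3LYP-D3(BJ)/def2-SVP raises the barrier, counted from the separated molecules, by 5.3 kcal/mol; both barriers are in electronic energy in the gas phase. For the third, set against B3LYP-D3(BJ)/def2-SVP, PBE0-D3(BJ)/def2-TZVP//B3LYP-D3(BJ)/def2-SVP lowers the barrier, counted from the separated molecules, by 1.6 kcal/mol; both barriers are in electronic energy in the gas phase.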